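Two bonds are at stake in `CC(=O)Nc1c[cH:10][cH:6][cH:4][c:1]1[O:5][CH2:9][CH:11]=[CH2:3]>>CC(=O)NC1=C[CH:10]=[CH:6][C@@H:4]([CH2:3][CH:11]=[CH2:9])[C:1]1=[O:5]`: C4-C3 forms and O5-C9 breaks. O5 starts as an ether oxygen, joined to the benzene ring at C1 and to the allyl chain at C9. C4 is the ring carbon beside C1 that carries only hydrogen, and the acetamide group sits on the ring carbon at the other side of C1. C3 is the far end of the chain. The drawing shows further changes. C1-O5 rises to a double bond, which makes the ketone of the product. C9-C11 rises to a double bond and C11-C3 drops to a single bond. In the ring, C4-C1 and C4-C6 each drop to a single bond, and C6-C10 rises to a double bond. The benzene ring is gone, and C4 now carries one hydrogen and the allyl chain. The step drawn here, read from left to right, is a Claisen-type [3,3]-sigmatropic rearrangement of an allyl vinyl or allyl aryl ether, sulfide or amine.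

The calculation located the saddle point and the minima on both sides at B3LYP-D3(BJ)/def2-SVP. At the saddle point, C1, O5, C9, C11, C3 and C4 form a ring of six atoms, in a chair. Two further levels come as single points on those geometries. Anyone planning around this step wants to know two things. How high is the barrier at this one saddle point, and how far does that figure differ from level to level? Energies are given in electronic energy at B3LYP-D3(BJ)/def2-SVP in the gas phase and a barrier is counted from the reactant at its lowest located minimum, unless something else is named.

Take the differences between levels as the calculation has them. The first single point brings this result: in electronic energy in the gas phase, the change from B3LYP-D3(BJ)/def2-SVP to PBE0-D3(BJ)/def2-TZVP//B3LYP-D3(BJ)/def2-SVP raises the barrier, counted from the reactant at its lowest located minimum, by 1.8 kcal/mol. The second brings this one: in electronic energy in the gas phase, the change from B3LYP-D3(BJ)/def2-SVP to ωB97X-D/6-311+G(d,p)//B3LYP-D3(BJ)/def2-SVP raises the barrier, counted from the reactant at its lowest located minimum, by 5.3 kcal/mol.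

Now the barriers themselves. In the calculation, keeping the structures of the saddle point and of the minima on both sides as B3LYP-D3(BJ)/def2-SVP gave them, the barrier in electronic energy above the reactant at its lowest located minimum in the gas phase is 29.4 kcal/mol at B3LYP-D3(BJ)/def2-SVP, 31.2 kcal/mol at PBE0-D3(BJ)/def2-TZVP and 34.7 kcal/mol at ωB97X-D/6-311+G(d,p).

Where does the ring ketone stand against the ether? For this pair the calculation has a reaction energy of 5.9 kcal/mol at B3LYP-D3(BJ)/def2-SVP in the gas phase, in electronic energy, between the reactant and the product, each at its lowest located minimum. Next comes a reaction energy of 5.3 kcal/mol at PBE0-D3(BJ)/def2-TZVP//B3LYP-D3(BJ)/def2-SVP in the gas phase, in electronic energy, between the reactant and the product, each at its lowest located minimum. Last comes a reaction energy of 3.4 kcal/mol at ωB97X-D/6-311+G(d,p)//B3LYP-D3(BJ)/def2-SVP in the gas phase, in electronic energy, between the reactant and the product, each at its lowest located minimum.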